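`CC(=O)[C:4]1=[CH:9][CH2:8][C:1](=O)[O:6][CH2:7]1`

As drawn, an acetyl group sits on C4, the ring carbon that carries the double bond to C9. C9 bears one hydrogen, while C8 and C7 are methylene carbons with two hydrogens each. C7 stands between C4 and the ring oxygen O6, so the carbon bearing the acetyl group has C7 on one side and C9 on the other. C1 is a carbonyl carbon, joined to C8 and to O6, and it holds a doubly bonded oxygen of its own. The whole molecule is `CC(=O)[C:4]1=[CH:9][CH2:8][C:1](=O)[O:6][CH2:7]1`. Its ring has six members, five carbon atoms and one oxygen atom; the ester group is part of the ring, and the acetyl group stands outside it. Going round the ring from C4, the atoms run C9, C8, C1, O6 and C7, and C7 is bonded back to C4.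

The reaction is `CC(=O)[C:4]1=[CH:9][CH2:8][C:1](=O)[O:6][CH2:7]1>>CC(=O)[C:4]([CH:9]=[CH2:8])=[CH2:7].O=[C:1]=[O:6]`. The ring opens at two places: C8-C1 breaks and C7-O6 breaks. No hydrogen moves as drawn, and each of C7, C8 and C9 keeps the hydrogens it has in the ring. Within the four-carbon chain that remains, C8-C9 rises to a double bond, C4-C7 rises to a double bond, and C9-C4 drops to a single bond. In the departing fragment, O6-C1 rises to a double bond, and the carbonyl oxygen stays on C1 as the second oxygen of carbon dioxide, `O=C=O`. The other product is the diene `[CH2:8]=[CH:9][C:4](=[CH2:7])C(C)=O`, in which C7 and C8 are the two methylene ends. The acetyl group stays on C4, now an inner carbon of the diene, with C7 and C9 as its neighbours along the chain.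

34 reactions that we have computed ourselves make up a card of this reaction's class: each, as drawn, a retro-hetero-Diels-Alder loss of carbon dioxide from a 3,6-dihydro-2-pyranone to a diene, each with a path that joins its two ends; all of them start from a 3,6-dihydro-2-pyranone with a group at position 5. At ωB97M-V/def2-TZVP//B3LYP-D3(BJ)/def2-SVP in the gas phase, all energies are electronic; a barrier counts from the minimum at the reactant end of the path. From 44.6 kcal/mol to 47.2 kcal/mol run the middle eight tenths of the card's barriers; the median of all is 46.3 kcal/mol. With each member left out in turn, the median of the others misses its barrier by 0.8 kcal/mol on the mean and comes within two kcal/mol for 85% of them. This reaction's own estimate, made without it, is 46.3 kcal/mol. The barrier from the calculation itself is 43.4 kcal/mol. Against the card's middle eight tenths this barrier lies under the span's lower end. The estimate is 2.9 kcal/mol too high; this miss is larger than the card's mean error, 0.8 kcal/mol. At the saddle point, for C8-C1 the card's middle eight tenths run from 1.77 Å to 1.82 Å, the card's estimate is 1.79 Å, the calculated length 1.84 Å; for C7-O6 the card's middle eight tenths run from 2.13 Å to 2.18 Å, the card's estimate is 2.16 Å, the calculated length 2.11 Å. As judged by how far its bonds have changed, the saddle point is central.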